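Exam question: what happens, bond by bond, in the step `COC[N:7]=[N+:9]=[N-:8].COCC[C:3]#[CH:2]>>COCC[c:3]1[n:8][n:9][n:7](COC)[cH:2]1`?

A methoxymethyl group sits on N7 of the azide `COC[N:7]=[N+:9]=[N-:8]`, one end of its chain of three nitrogens. The central atom of that chain, N9, carries a formal positive charge, and the unsubstituted end, N8, carries a formal negative charge. The alkyne `[CH:2]#[C:3]CCOC` has a hydrogen on its terminal carbon, C2, and a methoxyethyl chain on its inner carbon, C3.

The step drawn here, read from left to right, is a 1,3-dipolar cycloaddition of an azide to an alkyne.

Two bonds form. N7-C2 joins the nitrogen that bears the methoxymethyl group to the carbon that bears the hydrogen, and N8-C3 joins the unsubstituted end nitrogen to the carbon that bears the methoxyethyl chain. Both carbons of the triple bond take one new bond each. On the azide, the new bonds stand at the two ends of the nitrogen chain, and N9 lies between those ends in the product.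

The single product `COCC[c:3]1[cH:2][n:7](COC)[n:9][n:8]1` is a triazole, a five-membered ring of three nitrogens and two carbons. The drawing shows no bond gone entirely. The triple bond C2-C3 of the alkyne is a ring bond in the product, and so are the double bonds N7-N9 and N9-N8 of the azide. The formal charges on N9 and N8 are absent from the product as drawn.

A single level serves throughout, B3LYP-D3(BJ)/def2-SVP in the gas phase, for geometries and harmonic frequencies too; each reaction energy is the difference between the separate, relaxed molecules of the two sides: what the product side has, less what the reactant side has; in this class two molecules become one. A correction of +5.0 kcal/mol leads from this step's reaction energy of -76.0 kcal/mol in electronic energy to -71.0 kcal/mol with zero-point energy. Every vibration keeps some energy even at absolute zero, its zero-point energy; where two molecules join, part of their translation and rotation turns into new vibrations, which add to the product side's zero-point energy. Over 22,029 computed steps of every class in which two molecules become one (up to 28 non-hydrogen atoms), the median correction is +4.5 kcal/mol, four in five from +3.4 kcal/mol to +5.6 kcal/mol; without a class to go by, the estimate is the electronic reaction energy plus 4.5 kcal/mol, give or take 1.1 kcal/mol. That count is mostly of cycloadditions, though, and a whole class of any kind can lie outside its margin. Set apart as this class, 427 counted steps show a median correction of +4.9 kcal/mol, with +4.3 kcal/mol to +5.3 kcal/mol for four in five; the step told here stands inside that range. The class's rule gives a further step's reaction energy with zero-point energy as its electronic reaction energy plus 4.9 kcal/mol, give or take 0.6 kcal/mol, that range's farthest reach from its median; the two margins come from how far the corrections scatter; the error of the level itself is in neither. The coarser rule, worked on this step, gives -71.5 kcal/mol where the calculation has -71.0 kcal/mol: 0.5 kcal/mol apart, inside the coarser rule's margin of 1.1 kcal/mol. The class's rule on this step: -76.0 kcal/mol plus 4.9 kcal/mol gives -71.1 kcal/mol, 0.1 kcal/mol from the computed -71.0 kcal/mol, inside the class's margin of 0.6 kcal/mol; on this step the class's rule is the closer of the two.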